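The forecaster could see the drawn structures and the bonds that change. It could see no energy, no length and no orbital. The step as drawn is this: `F[C:3][F:4].CC[C:7]#[C:6]c1ccc(C(C)=O)cc1>>CC[C:7]1=[C:6](c2ccc(C(C)=O)cc2)[C@:3]1(F)[F:4]`.

The step drawn here, read from left to right, is an addition of a singlet carbene to an alkyne (a cyclopropene forms).

Partner A is `F[C:3][F:4]`, which bears C3 and F4, and partner B is `CC[C:7]#[C:6]c1ccc(C(C)=O)cc1`, which bears C6 and C7. The carbene carbon C3 bears two fluorine atoms, one of them labelled F4. In partner B, C6 bears a benzene ring with an acetyl group in the para position, and C7 bears an ethyl group. Two bonds form, C3-C7 and C3-C6. The atoms C7 and C6 are drawn with a triple bond on the left and a double bond on the right. The product is drawn with a three-membered ring.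

What should the barrier be? The forecaster reasoned that the fluorine lone pairs would donate into the empty orbital of the carbene carbon, which should leave a mild electrophile. It reasoned that the alkyne should be a stiffer partner than an alkene. It also expected the acetyl group to make the alkyne a slightly poorer nucleophile. The forecaster concluded that the barrier should lie above that of a simple alkene addition.

Which bond should form ahead of the other, and what should the saddle point look like? The forecaster reasoned that the carbene carbon should bond first to the carbon whose neighbour could best carry positive charge. It reasoned that bonding to C7 would put partial positive character on C6, next to the aryl ring. The forecaster expected C3-C7 to be the shorter forming bond and C3-C6 the longer one. It pictured the carbene still distant and the triple bond hardly disturbed at the transition state, and it judged that geometry early.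

Is there one saddle point on the way to the ring? The calculation locates a structure with a single imaginary frequency of 318i cm-1. The path runs in one stage.

How long are the two forming bonds there? The optimised structure has C3-C7 measuring 2.05 Å at the transition state; the forecast of 2.25 Å for C3-C7 was 0.20 Å too long. The same structure has C3-C6 measuring 2.52 Å. The forecast of 2.60 Å for C3-C6 was 0.08 Å too long, which counts as a hit. For comparison, the closed ring has C3-C7 measuring 1.45 Å at the product end of the path and C3-C6 measuring 1.45 Å.

How far have the bonds come at the saddle point? Charges are IAO charges and bond orders are Wiberg bond orders in the IAO basis, at B3LYP-D3(BJ)/def2-SVP. The forming bonds show a C3-C7 bond order of 0.34 at the transition state and a C3-C6 bond order of 0.23. C3-C7 has made 32% of its change in bond order, and C3-C6 has made 21% of its change in bond order. On average the two forming bonds stand at 27% of their change in bond order. The blind forecast that the transition state would be early holds: the transition state is early. Elsewhere in the structure stand a C7-C6 bond order of 2.40 at the transition state and a C3-F4 bond order of 1.07.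

How do the two forming bonds share the motion? Along the path C3-C6 lags behind C3-C7, with a synchronicity of 0.79 at the transition state. Of the stretching of the two forming bonds in the imaginary mode, C3-C7 makes up 81%.

Which frontier orbitals face each other across the narrower gap? The level is PBE0-D3(BJ)/def2-TZVP//B3LYP-D3(BJ)/def2-SVP in the gas phase and the energies are given in electronic energy, unless something else is named; a barrier is counted from the separated molecules. The gap from the HOMO of partner A to the LUMO of partner B at B3LYP-D3(BJ)/def2-SVP, 6.3 eV, is larger than the gap from the HOMO of partner B to the LUMO of partner A at B3LYP-D3(BJ)/def2-SVP, 4.1 eV.

Which way does charge travel? Partner B has given up 0.13 e of charge at the transition state, and partner A has taken up 0.13 e of charge at the transition state.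

What does each partner pay to reach the saddle point geometry, and what comes back? The electronic distortion energy of partner A at B3LYP-D3(BJ)/def2-SVP in the gas phase, 0.6 kcal/mol, is smaller than that of partner B, 5.3 kcal/mol. Against this stands an electronic interaction energy of -6.9 kcal/mol between the two distorted partners at the transition state at B3LYP-D3(BJ)/def2-SVP in the gas phase.

What does the whole step release? The calculation arrives at a reaction energy in electronic energy between the separate, relaxed molecules of the two sides at PBE0-D3(BJ)/def2-TZVP//B3LYP-D3(BJ)/def2-SVP in the gas phase that comes to -60.6 kcal/mol.

How high, then, is the saddle point? Seen from the bound pair, the calculation has a 3.1 kcal/mol barrier in electronic energy above the complex of the two partners at PBE0-D3(BJ)/def2-TZVP//B3LYP-D3(BJ)/def2-SVP in the gas phase. A further figure is a 3.7 kcal/mol barrier in electronic energy above the separated molecules at M06-2X/def2-TZVP//B3LYP-D3(BJ)/def2-SVP in the gas phase. The figure for the main level is a -0.1 kcal/mol barrier in electronic energy above the separated molecules at PBE0-D3(BJ)/def2-TZVP//B3LYP-D3(BJ)/def2-SVP in the gas phase. The blind forecast of 12.0 kcal/mol for the barrier in electronic energy above the separated molecules at PBE0-D3(BJ)/def2-TZVP//B3LYP-D3(BJ)/def2-SVP in the gas phase was 12.1 kcal/mol too high.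

Counted from the separated molecules this barrier is negative: the two first bind to a complex 3.2 kcal/mol below them, and the saddle point still lies below where they started. With the geometries unchanged, a better level, ωB97M-V/def2-TZVP, gives this step a barrier of 5.2 kcal/mol above the separated molecules and a reaction energy of -51.4 kcal/mol.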